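`CC(=O)c1ccc([C@H:7]2[CH:3]=[CH:9][CH2:1][S@:2](=O)[O:6]2)cc1`

What does this ring do when it comes apart, and how high is the barrier?

Take the structures as drawn, and look at what sits on each atom of the ring. C7 carries one hydrogen and a benzene ring, and that benzene ring holds an acetyl group at the para position. C7 is bonded on one side to the ring oxygen O6 and on the other to C3, which is doubly bonded to C9. C9 is bonded to C1, a methylene group, and C1 is bonded to the sulfur S2. S2 carries a second oxygen, doubly bonded and outside the ring, and its single bond to O6 completes the ring. The ring as drawn has six atoms: C7, C3, C9, C1, S2 and O6.

The whole reaction, with those labels on the atoms, is `CC(=O)c1ccc([C@H:7]2[CH:3]=[CH:9][CH2:1][S@:2](=O)[O:6]2)cc1>>CC(=O)c1ccc(/[CH:7]=[CH:3]/[CH:9]=[CH2:1])cc1.O=[S:2]=[O:6]`. Now compare the two sides. On the right the ring is gone, and two molecules stand in its place. One is sulfur dioxide, `O=[S:2]=[O:6]`, and the other is the diene `[CH2:1]=[CH:9]/[CH:3]=[CH:7]/c1ccc(C(C)=O)cc1`, with the four carbons C7, C3, C9 and C1 in a row. The benzene ring stays on C7, and the acetyl group is untouched. C1-S2 breaks, so the methylene carbon parts from sulfur. C7-O6 breaks as well, so the carbon bearing the benzene ring parts from oxygen. Sulfur leaves with both its oxygens, and O6-S2 rises to a double bond. In the carbon chain, C1-C9 rises to a double bond, C3-C7 rises to a double bond, and C9-C3 drops to a single bond. Two bonds break, and no new bond joins atoms that were apart. In the diene as drawn, the benzene ring and C9 stand trans across C3-C7. At the saddle point the reacting atoms form a ring of six atoms, and the shape is exo.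

Energies are electronic, at B3LYP-D3(BJ)/def2-SVP; the barrier is counted from the minimum at the reactant end of the path; each number in a solvent rests on single points at the gas-phase geometries and is set against the gas phase; 0.5 kcal/mol or less counts as about the same. For this fragmentation the calculation gives a barrier of 15.6 kcal/mol in the gas phase. In the conductor-like model acetonitrile lowers the barrier by 0.3 kcal/mol and toluene lowers it by 0.2 kcal/mol: both count as about the same as in the gas phase. In SMD acetonitrile lowers the barrier by 0.3 kcal/mol and toluene lowers it by 0.1 kcal/mol: both count as about the same as in the gas phase. Which of the two continuum models is used, the conductor-like one or SMD, moves the barrier by no more than 0.5 kcal/mol for either solvent. Charges are IAO charges. The labelled atoms are the four chain carbons C1, C3, C7 and C9, the sulfur S2 and the ring oxygen O6; at them C1-S2 and C7-O6 break, C1-C9, C3-C7 and O6-S2 rise to double bonds, and C9-C3 drops to a single bond. At the transition state the labelled atoms bear about as much charge, signs aside, as at the reactant end of the path. Of every 100 steps computed alike whose labelled atoms bear about as much charge, signs aside, at the transition state, acetonitrile in the conductor-like model lowers the barrier in 46, leaves it about the same in 36 and raises it in 18: this step is one of the 36 with about the same barrier; in SMD acetonitrile leaves this step's barrier about the same.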